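Student: What happens in this step, and how high is its barrier?

Tutor: Start with the drawing: `C1CC([NH2+:4][BH3-:3])C1.C[N:7]=[CH2:8]>>C1CC([NH:4][BH2:3])C1.C[NH:7][CH3:8]`. In the first molecule, N4 carries a formal plus charge and bears a cyclobutyl group, H4 and one further hydrogen. Its neighbour B3 carries a formal minus charge and bears H3 and two further hydrogens. The partner is an imine: N7 bears a methyl group and is double-bonded to C8, a methylene end. As drawn, from left to right, this step is a transfer of two hydrogens from an amine borane to an imine. On the nitrogen side, H4-N4 breaks and H4-N7 forms. On the boron side, B3-H3 breaks and H3-C8 forms. In the same step, C8-N7 drops to a single bond. What is new in the amine `C[NH:7][CH3:8]` is the former H4 on N7 and the former H3 on C8, the third hydrogen of a new methyl group. Its coproduct `[BH2:3][NH:4]C1CCC1` carries no formal charges, with one hydrogen on N4 and two on B3.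

Measured from the separated molecules, the two barriers share one level, B3LYP-D3(BJ)/def2-SVP, which also gave geometries and harmonic frequencies; each gas counts as ideal, 1 atm, 298.15 K; in this class two molecules meet at the saddle point. To reach a free energy of activation the electronic barrier is corrected for zero-point energy, for thermal enthalpy and, through minus the temperature times its change, for entropy. This step's correction, +10.0 kcal/mol, is the barrier in free energy, 15.1 kcal/mol, less the electronic barrier, 5.1 kcal/mol. By itself the entropy term is +12.4 kcal/mol: two molecules that moved freely are one unit at the saddle point, and that motion is now vibration. A median correction of +10.4 kcal/mol comes from 122 counted steps of the class; the range +9.2 kcal/mol to +11.7 kcal/mol covers four of five; the step told here lies inside that range. A margin of 1.3 kcal/mol around the electronic barrier plus 10.4 kcal/mol took in at least four in five of these steps: keep it for a further step. For this step the sum is 15.5 kcal/mol, the computed barrier 15.1 kcal/mol: a gap of 0.4 kcal/mol, inside the margin. On the same geometries the more reliable ωB97M-V/def2-TZVP gives this step an electronic barrier of 13.7 kcal/mol.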